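`C[N+:7](=[CH2:6])[N-:4]C(=O)C(F)(F)F.COC(=O)O[CH:9]=[CH2:5]`

C6-C5 and N4-C9 are the bonds that have to be made in `C[N+:7](=[CH2:6])[N-:4]C(=O)C(F)(F)F.COC(=O)O[CH:9]=[CH2:5]>>COC(=O)O[C@H:9]1[N:4](C(=O)C(F)(F)F)[N:7](C)[CH2:6][CH2:5]1`. The step drawn here, read from left to right, is a 1,3-dipolar cycloaddition of an azomethine imine to an alkene. The azomethine imine, `C[N+:7](=[CH2:6])[N-:4]C(=O)C(F)(F)F`, is a chain of three atoms: C6, N7 and N4. C6 is a methylene end, double-bonded to N7. N7 carries a methyl group and the formal positive charge. N4 carries the formal negative charge and a trifluoroacetyl group, to which it is bonded through the carbonyl carbon. The alkene, `COC(=O)O[CH:9]=[CH2:5]`, has C5 as its methylene end and C9 as the carbon with a single hydrogen. C9 also carries the methoxycarbonyloxy group, bonded through an oxygen atom. The methylene end of the chain meets the methylene end of the alkene in the new bond C6-C5, and the nitrogen end of the chain meets the substituted alkene carbon in the new bond N4-C9. C6-N7 drops to a single bond. C5-C9 drops to a single bond. The product, `COC(=O)O[C@H:9]1[N:4](C(=O)C(F)(F)F)[N:7](C)[CH2:6][CH2:5]1`, is a five-membered ring of C9, N4, N7, C6 and C5, and neither nitrogen in it has a formal charge. C6 and C5 are ring methylene carbons there. C9 is a stereocentre, its four substituents being hydrogen, the oxygen of the methoxycarbonyloxy group, N4 and C5. No structure was relaxed in a solvent model: each such model acts on the gas-phase geometries as they are; barriers are heights above the separated molecules; the barriers told here are electronic energies, all at B3LYP-D3(BJ)/def2-SVP. For this step the calculation gives a barrier of 5.5 kcal/mol in a conductor-like polarizable continuum model of acetonitrile and of 4.3 kcal/mol in the SMD (solvation model based on density) continuum model of acetonitrile; the shift with the change of model is -1.2 kcal/mol. Looking at all 247 counted steps of this class, the same change of model shifts the barrier by -0.7 kcal/mol in the median, and by -1.2 kcal/mol to -0.4 kcal/mol in eight of ten; this step belongs to those counted and lies at the lower edge of that span. As for a further step of this class, its barrier in the conductor-like model of acetonitrile less 0.7 kcal/mol stands for the one in the SMD model of acetonitrile; the margin on that is 0.5 kcal/mol, the farthest that the span runs from its median; no error of a continuum model is in that margin, only the spread of the shift; at 0.5 kcal/mol the margin is over half of the median's 0.7 kcal/mol: the rule says which way the barrier shifts rather than how far. This step's barrier by the rule is 5.5 kcal/mol less 0.7 kcal/mol, which is 4.8 kcal/mol, and the calculation in the SMD model of acetonitrile has 4.3 kcal/mol, a distance of 0.5 kcal/mol, inside the margin; had nothing been taken off, 1.2 kcal/mol would lie between the two. On the same geometries the more reliable ωB97M-V/def2-TZVP puts this step's gas-phase barrier 7.6 kcal/mol higher than B3LYP-D3(BJ)/def2-SVP does.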